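The forecaster pictured, on seeing the structures, a three-membered ring that would open while a methyl group shifts from one ring carbon to its neighbour.

What do the drawn structures show? The reactant `[H]/N=[C:8]1/[CH2:5][C:3]1(NO)[CH3:4]` is a ring of three carbons, C3, C5 and C8. C8 carries the exocyclic imine nitrogen, C5 is a methylene group, and C3 bears both the methyl carbon C4 and the hydroxylamino group. The product `[H]/N=[C:8](\[C:3](NO)=[CH2:5])[CH3:4]` is an open chain. Between the two drawings C4-C3 breaks, C8-C5 breaks and C4-C8 forms, and C3-C5 rises to a double bond. The reacting atoms C3, C4, C8 and C5 make up a ring of four atoms at the transition state.

How high did the forecaster expect the barrier to be? The forecaster reasoned that a methyl shift in a neutral, closed-shell molecule would be costly in itself. It reasoned that the methyl carbon would have to bridge its old and its new partner, and that the electrons of the opening ring bond would have to be redistributed into the new double bond in the same event. The forecaster thought that the imine nitrogen could take up some electron density as the methyl group arrives. It thought as well that the hydroxylamino group could help the carbon that the methyl group leaves. Such help was expected to ease the cost only somewhat.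

What did it expect of the geometry? The forecaster pictured the methyl carbon about equally far from its two partners, and the forming bond should then be stretched beyond a normal single bond. The opening ring bond was expected to be somewhat longer than the forming one, since the forecaster thought that the small ring would help it to open. With both changes judged about equally advanced, the forecaster concluded that the transition state would be central.

What does the saddle point look like? The calculation gives 1.93 Å for C4-C3 and 2.46 Å for C8-C5 and 2.04 Å for C4-C8 at the transition state. On the two lengths that were asked for: C4-C8 at the transition state, 2.04 Å, is shorter than C8-C5, 2.46 Å.

How far has each bond changed there? A word on the quantities: the charges are IAO charges and the bond orders are of Wiberg's kind, in the IAO basis, at B3LYP-D3(BJ)/def2-SVP on the data set's geometries. The calculation gives a C4-C3 bond order of 0.44 at the transition state, a C8-C5 bond order of 0.28 and a C4-C8 bond order of 0.41. The bond that becomes the double bond shows a C3-C5 bond order of 1.33. As shares of the change: C8-C5 has made 73% of its change in bond order, and C4-C8 has made 41% of its change in bond order. The opening ring bond is thus further along than the forming one, whereas the forecaster had judged both changes about equally advanced. For the bond that the methyl group gives up, C4-C3 has made 56% of its change in bond order. Over all of them, on average the three forming and breaking bonds stand at 56% of their change in bond order.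

Where does the charge sit? The calculation puts -0.54 e on C5 and -0.37 e on C4. The two other carbons of the four-membered arrangement carry 0.15 e on C8 and 0.16 e on C3.

How high is the barrier? On the convention: energies are given in electronic energy at B3LYP-D3/TZVP in the gas phase, unless something else is named, and a barrier is counted from the reactant as the data set optimised it on its own. The RGD1 data set reports no path followed from this saddle point at a DFT level; it assigned the saddle point to this reaction with a trained classifier; the energies, at B3LYP-D3/TZVP, are the set's own, and the bond orders and charges are ours, at B3LYP-D3(BJ)/def2-SVP on the set's geometries. The data set lists this step in the opposite direction: the side told here as the reactant is the one that it lists as the product, and the barrier told here is counted from the data set's own energies of the saddle point and of that side. The calculation gives a 75.8 kcal/mol barrier in electronic energy at B3LYP-D3/TZVP in the gas phase (above the reactant as the data set optimised it on its own). For the two sides it gives a reaction energy of -28.8 kcal/mol in electronic energy at B3LYP-D3/TZVP in the gas phase (between the molecules of the two sides, each as the data set optimised it on its own). The way back has a reverse barrier in electronic energy at B3LYP-D3/TZVP in the gas phase (above the product as the data set optimised it on its own) that comes to 104.6 kcal/mol.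

What became of each item? On the barrier: the blind forecast of 55.0 kcal/mol for the barrier in electronic energy at B3LYP-D3/TZVP in the gas phase (above the reactant as the data set optimised it on its own) lies 20.8 kcal/mol under the calculated value. On the forming bond: the blind forecast of 2.05 Å for C4-C8 at the transition state is 0.01 Å longer than the calculated value and counts as a hit. On the opening ring bond: the forecast of 2.15 Å for C8-C5 is 0.31 Å shorter than the calculated value. On the position of the saddle point: the blind forecast that the transition state would be central holds: the saddle point is central.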